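`C[O:6][C:3](C)(O)[CH2:9][NH:2]N`

A: On C3 of `C[O:6][C:3](C)(O)[CH2:9][NH:2]N` sit a methyl group, a hydroxyl group and the methoxy oxygen O6. O6 also carries a methyl group. The neighbour of C3 is the methylene carbon C9, which carries N2, and N2 bears one hydrogen and a terminal amino group.
B: The other side of the reaction is `C[O:6][CH2:9][C:3](C)(O)[NH:2]N`.
A: There C3 keeps its methyl and hydroxyl groups and C9 stays its neighbour, but N2 now stands on C3 and O6 on C9. The methoxy group and the nitrogen chain have traded places between the two carbons.
B: Four bonds, then. Name them.
A: C3-N2 forms and C9-O6 forms; C3-O6 breaks and C9-N2 breaks. The transition state has the reacting atoms in a ring of four.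
B: What footing does the calculation stand on?
A: The level is B3LYP-D3(BJ)/def2-SVP in the gas phase and the energies are given in electronic energy, unless something else is named; a barrier is counted from the minimum at the reactant end of the path. The charges are IAO charges and the bond orders are of Wiberg's kind, in the IAO basis.
B: Then start at C3, with C3-O6 and C3-N2.
A: At 25% of the stretch of the path in which the bonds change the electronic energy at B3LYP-D3(BJ)/def2-SVP in the gas phase is 52.8 kcal/mol above the minimum at the reactant end of the path, with C3-N2 at 2.19 Å (bond order 0.08), C9-O6 at 2.38 Å (0.02), C3-O6 at 2.03 Å (0.53), C9-N2 at 1.46 Å (0.95).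
B: Where does the transition state lie?
A: The transition state lies at 59% of the stretch of the path in which the bonds change.
B: How high is it?
A: The path has a barrier in electronic energy above the minimum at the reactant end of the path at B3LYP-D3(BJ)/def2-SVP in the gas phase that comes to 83.9 kcal/mol. Beside it stands a barrier in electronic energy above the minimum at the reactant end of the path at ωB97M-V/def2-TZVP//B3LYP-D3(BJ)/def2-SVP in the gas phase that comes to 87.2 kcal/mol.
B: How far have the bond changes come at that saddle point?
A: Judged by how far the bond changes have come at the transition state, 51% on average (under 40% early, over 60% late), the transition state is central; the per cent of the stretch says where it lies on the way, which is another measure.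
B: Which of the new bonds has come further there, C3-N2 or C9-O6?
A: At the transition state, C9-O6 is less advanced than C3-N2.
B: And of the two bonds that break, which has come further, C3-O6 or C9-N2?
A: C3-O6 is further along than C9-N2 at the transition state.
B: Do the four bonds change together or one after the other?
A: Along the path C3-O6 changes before C3-N2. As for C9, along the path C9-O6 lags behind C3-O6, and along the path C9-N2 lags behind C3-O6. Along the path the bonds change in one stage.
B: Now C9, the carbon that carries N2 in the reactant and O6 in the product.
A: At 74% of the stretch of the path in which the bonds change the electronic energy at B3LYP-D3(BJ)/def2-SVP in the gas phase is 72.4 kcal/mol above the minimum at the reactant end of the path, with C3-N2 at 1.68 Å (bond order 0.72), C9-O6 at 1.94 Å (0.50), C3-O6 at 2.45 Å (0.02), C9-N2 at 1.86 Å (0.37). At 74% of that stretch the path is not yet at its end: the energy there lies 67.9 kcal/mol above the minimum at the product end of the path. The calculation gives a reaction energy of 4.5 kcal/mol in electronic energy between the minima at the two ends of the path at B3LYP-D3(BJ)/def2-SVP in the gas phase.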